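Look at what sits on and next to the reacting atoms in `COC(=O)[C:5]#[N+:9][S-:4].CO/[CH:2]=[CH:8]/C=O>>COC(=O)[C:5]1=[N:9][S:4][C@@H:8](C=O)[C@@H:2]1OC`. In the first reactant, C5 carries a methyl ester group, with the ester carbonyl carbon directly on C5. C5 is joined by a triple bond to N9, and N9 is joined to S4, which ends the chain. N9 bears a formal positive charge and S4 a formal negative charge, and the molecule as a whole is neutral. N9 and S4 carry no further group.

In the second reactant, C2 and C8 are the two carbons of a double bond. C2 carries a methoxy group, attached through its oxygen, and one hydrogen. C8 carries a formyl group and one hydrogen, with the formyl carbon directly on C8. The methoxy and formyl groups are drawn on opposite sides of that double bond.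

The product tells which ends meet. C5 is bonded to C2, the methoxy carbon, and S4 is bonded to C8, the formyl carbon. Two bonds form, C5-C2 and S4-C8. Going round the product gives C5, N9, S4, C8, C2 and back to C5, a ring of five atoms. Seen as a ring synthesis, three ring atoms come from one reactant and two from the other: C5, N9 and S4, then C2 and C8. The ring holds one double bond, between C5 and N9, and the formal charges on N9 and S4 are gone. All three groups stay outside the ring: the ester on C5, the formyl on C8, the methoxy on C2. C8 and C2 are now stereocentres, each drawn with a fixed configuration. Every atom of both reactants ends up in the product.

No structure was relaxed in a solvent: each number there rests on single points at the gas-phase geometries and is set against the gas phase; energies are electronic, at B3LYP-D3(BJ)/def2-SVP, the barrier counted from the complex of the two partners; 0.5 kcal/mol or less counts as about the same. For this step the calculation finds a barrier of 14.7 kcal/mol in the gas phase. In the conductor-like model acetonitrile lowers the barrier by 1.5 kcal/mol and toluene lowers it by 0.8 kcal/mol. In SMD acetonitrile lowers the barrier by 1.0 kcal/mol and toluene lowers it by 0.1 kcal/mol: the second counts as about the same as in the gas phase. The two continuum models part most for toluene: SMD gives a barrier 0.7 kcal/mol higher than the conductor-like model. Charges are IAO charges. The labelled atoms are C5, N9 and S4 of the ester-bearing reactant and C2 and C8 of the alkene: C5-C2 and S4-C8 form, C5-N9 drops to a double bond and C2-C8 drops to a single bond. The labelled atoms bear about as much charge, whatever its sign, at the transition state as at the reactant end of the path. Of every 100 steps computed alike whose labelled atoms bear about as much charge, signs aside, at the transition state, acetonitrile in the conductor-like model lowers the barrier in 51, leaves it about the same in 33 and raises it in 16: this step is one of the 51 with the lower barrier; in SMD acetonitrile lowers this step's barrier.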